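Of the two new bonds in this ring closure, which one does the path build ahead of the other? I start from the step as drawn: `N#C[C:1]#[N+:3][N-:7]c1ccccc1.COC[C:9]#[N:8]>>COC[c:9]1[n:7](-c2ccccc2)[n:3][c:1](C#N)[n:8]1`. The step drawn here, read from left to right, is a 1,3-dipolar cycloaddition of a nitrile imine to a cyano group. Partner A is `N#C[C:1]#[N+:3][N-:7]c1ccccc1`, which bears C1, N3 and N7, and partner B is `COC[C:9]#[N:8]`, which bears N8 and C9.

I read partner A along its chain. C1 carries a cyano group and has a triple bond to N3. N3 bears the formal plus, N7 bears the formal minus, and N7 carries the phenyl ring. Partner B is plainer. C9 and N8 share a triple bond, and C9 carries the methoxymethyl group.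

Now the product. It holds a ring of five atoms, and I walk round it as C1, N3, N7, C9, N8. Two bonds have to form: C1-N8 and N7-C9. Nothing breaks in the drawing. The cyano group on C1 and the phenyl ring on N7 stay put, and each sits on an atom that gains a new bond. That leaves me four questions. How long are the new bonds at the saddle point? How far has each come? Does charge pass between the partners? How high is the climb?

I go to the transition state, where the reacting atoms form a ring of five atoms. The optimised structure has 2.07 Å for C1-N8 and 2.40 Å for N7-C9 at the transition state. Along the path N7-C9 lags behind C1-N8. That answers my opening question.

Next I want bond orders. Bond orders are Wiberg bond orders in the IAO basis and charges are IAO charges, at B3LYP-D3(BJ)/def2-SVP. The two new bonds stand at C1-N8 with a bond order of 0.28 at the transition state and N7-C9 with a bond order of 0.16. And the bonds of the chain and the triple bond of partner B? Here I find N3-N7 with a bond order of 1.44, C1-N3 with a bond order of 1.94 and N8-C9 with a bond order of 2.66.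

How far along is that? C1-N8 has made 22% of its change in bond order, and N7-C9 has made 13% of its change in bond order. On average the two forming bonds stand at 17% of their change in bond order, and this is an early transition state. I also note that the path has a single stage.

Which partner gives up charge? I look at the two molecules as wholes. Partner B has given up 0.04 e of charge at the transition state, and partner A has taken up 0.04 e of charge at the transition state.

Now the climb. Unless something else is named, an energy here is an electronic energy at ωB97M-V/def2-TZVP on geometries from B3LYP-D3(BJ)/def2-SVP in the gas phase and a barrier is counted from the complex of the two partners. The calculation gives a 12.1 kcal/mol barrier above the complex of the two partners, in electronic energy at ωB97M-V/def2-TZVP//B3LYP-D3(BJ)/def2-SVP in the gas phase.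

One last question remains: where does the step end? For the whole step it finds a reaction energy that comes to -78.3 kcal/mol between the minima at the two ends of the path, in electronic energy at ωB97M-V/def2-TZVP//B3LYP-D3(BJ)/def2-SVP in the gas phase.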